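`N#CC[C:4]#[N+:1][S-:9].c1csc([CH:6]=[O:3])c1>>N#CC[C:4]1=[N:1][S:9][C@H:6](c2cccs2)[O:3]1`

`[CH:4]#[N+:1][S-:9].c1csc([CH:6]=[O:3])c1>>c1csc([C@H:6]2[S:9][N:1]=[CH:4][O:3]2)c1`

Taken from left to right as drawn, each of the two reactions is a 1,3-dipolar cycloaddition of a nitrile sulfide to a carbonyl group.

The one change: the group on C4 is cyanomethyl in the cyanomethyl member and hydrogen in the hydrogen member. Left-hand side, both members: a nitrile sulfide, with C4 triple-bonded to N1 and N1 bonded to S9, a positive formal charge on N1 and a negative one on S9; beside it, an aldehyde on a thiophene ring, with C6 double-bonded to O3. Right-hand side, both members: one neutral molecule with a new five-membered ring. Its ring order is C4, N1, S9, C6, O3, and back to C4. New on the right-hand side are C4-O3 and S9-C6, two bonds that the left-hand side lacks. No bond between labelled atoms is gone outright. C4-N1 is triple on the left and double on the right; O3-C6 drops to a single bond. The formal charges on N1 and S9 are gone. C6 is drawn as a stereocentre on the right-hand side. The changed group sits directly on C4, on both sides, and C4 is an atom whose bonds change. In the cyanomethyl member, a methylene carbon is bonded to C4, and the cyano group stands one atom further off. In the hydrogen member, a hydrogen atom is bonded to C4 in that place.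

The reaction energies compared are electronic ones, for the gas phase; lower means further towards the negative; at 1.0 kcal/mol or less apart, two reaction energies are too close to call; a reaction energy is, for both members, the difference between the separate, relaxed molecules of the two sides, left-hand side subtracted from right-hand side; at neither level is a structure relaxed again: reactants and products stand as optimised at B3LYP-D3(BJ)/def2-SVP.

At M06-2X/def2-TZVP the cyanomethyl member shows a reaction energy of -37.8 kcal/mol, the hydrogen member one of -34.2 kcal/mol: the cyanomethyl member is lower in reaction energy by 3.6 kcal/mol.

At ωB97M-V/def2-TZVP the reaction energy of the cyanomethyl member is -42.4 kcal/mol and that of the hydrogen member -37.7 kcal/mol; the cyanomethyl member's reaction energy is the lower of the two, by 4.7 kcal/mol.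

The hydrogen member's reaction energy less the cyanomethyl member's equals the energy of an exchange on paper, in which the hydrogen member's reaction runs forwards and the cyanomethyl member's backwards.

Putting ωB97M-V/def2-TZVP in place of M06-2X/def2-TZVP shifts the cyanomethyl member's reaction energy by -4.6 kcal/mol and the hydrogen member's by -3.5 kcal/mol; the difference reads +3.6 kcal/mol at M06-2X/def2-TZVP and +4.7 kcal/mol at ωB97M-V/def2-TZVP and so changes by 1.1 kcal/mol.

In this class, where 38 pairs of 36 reactions are counted, a reaction energy shifts by 4.0 kcal/mol in the median, a difference by 0.7 kcal/mol (sizes only); eight in ten differences change by 1.0 kcal/mol at most; a lower member can be named at M06-2X/def2-TZVP in 34 pairs: at ωB97M-V/def2-TZVP the same member is lower in 30, the other in none, and the call is too close in 4; the pairs counted for the class include this pair.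

Given a further pair from this class, take the difference as it stands at M06-2X/def2-TZVP and use that value at ωB97M-V/def2-TZVP: eight pairs out of ten stay within 1.0 kcal/mol; of the 34 ranked pairs the ranking survives in 30; one reaction energy alone shifts by 4.0 kcal/mol in the median, at least double the 0.7 kcal/mol of a difference; what is measured is the change of level, not the error of either level.

This pair: a change of 1.1 kcal/mol in the difference, outside the 1.0 kcal/mol that covers eight pairs in ten; the cyanomethyl member stays the lower member, at M06-2X/def2-TZVP and at ωB97M-V/def2-TZVP.

How often such an estimate holds was counted on some computed cases of the class; for further cases it may hold less often.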